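The ring of atoms in which the bonds change can be read off the reaction as drawn, `Br[C:1]([CH:9]=[CH2:8])=[CH2:6].CCOC[CH:3]=[O:4]>>CCOC[C@@H:3]1[CH2:6][C:1](Br)=[CH:9][CH2:8][O:4]1`. It runs from C6 through C1, C9, C8 and O4 to C3 and closes back on C6, six atoms, and at the transition state the calculation has this ring endo.

As drawn, from left to right, this step is a hetero-Diels-Alder reaction of a diene with a heterodienophile.

Which bonds are involved? The four carbons C6, C1, C9 and C8 come from the diene, with the bromine on C1. C3 and O4 are the carbonyl carbon and oxygen of the aldehyde, and C3 carries the ethoxymethyl group. Two bonds form, C6-C3 and C8-O4. C6-C1 and C9-C8 each drop to a single bond, C3-O4 drops to a single bond, and C1-C9 rises to a double bond. The drawn product is a six-membered ring with one oxygen in it, and the bromine stays on C1.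

How high does the saddle point stand, and what becomes of that height as the kind of energy changes? Energies are given in electronic energy at ωB97M-V/def2-TZVP//B3LYP-D3(BJ)/def2-SVP in the gas phase and a barrier is counted from the separated molecules, unless something else is named. On that convention the step has a barrier of 21.1 kcal/mol at ωB97M-V/def2-TZVP//B3LYP-D3(BJ)/def2-SVP in the gas phase, in electronic energy, above the separated molecules.

The first term to join the bare electronic energy is zero-point energy. Zero-point energy is the energy of vibration that a molecule keeps even at absolute zero. With this term the calculation finds a barrier of 23.6 kcal/mol at ωB97M-V/def2-TZVP//B3LYP-D3(BJ)/def2-SVP in the gas phase, in electronic energy with zero-point energy, above the separated molecules.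

What does enthalpy make of the same saddle point? The step comes out with a barrier of 22.5 kcal/mol at ωB97M-V/def2-TZVP//B3LYP-D3(BJ)/def2-SVP in the gas phase, in enthalpy, above the separated molecules.

And free energy? Here the step carries a barrier of 37.6 kcal/mol at ωB97M-V/def2-TZVP//B3LYP-D3(BJ)/def2-SVP in the gas phase, in free energy (harmonic, 1 atm), above the separated molecules.

What happens when the low modes are handled differently? The computed answer is a barrier of 38.1 kcal/mol at ωB97M-V/def2-TZVP//B3LYP-D3(BJ)/def2-SVP in the gas phase, in free energy (low modes after Grimme, 1 atm), above the separated molecules.

The standard state is the last choice to look at. For the harmonic treatment the step has a barrier of 35.7 kcal/mol at ωB97M-V/def2-TZVP//B3LYP-D3(BJ)/def2-SVP in the gas phase, in free energy (harmonic, 1 M), above the separated molecules. With the low modes after Grimme it has a barrier of 36.2 kcal/mol at ωB97M-V/def2-TZVP//B3LYP-D3(BJ)/def2-SVP in the gas phase, in free energy (low modes after Grimme, 1 M), above the separated molecules. On the energies of the geometry level itself, the barrier, counted from the separated molecules, rises by 15.1 kcal/mol when free energy (low modes after Grimme, 1 M) takes the place of electronic energy at B3LYP-D3(BJ)/def2-SVP in the gas phase.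

Where does the step lead once the ring is closed? The calculation ends on a -25.0 kcal/mol reaction energy at ωB97M-V/def2-TZVP//B3LYP-D3(BJ)/def2-SVP in the gas phase, in electronic energy, between the minima at the two ends of the path. The geometry level gives a -23.4 kcal/mol reaction energy at B3LYP-D3(BJ)/def2-SVP in the gas phase, in electronic energy, between the minima at the two ends of the path.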